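The reaction as drawn is `C[S:2]C.C[CH:6](C)[S+:3](C)C>>C[S+:2](C)[CH:6](C)C.C[S:3]C`. S3 bears the formal positive charge and three carbon groups: two methyl groups and the isopropyl group, joined through C6. C6 itself holds one hydrogen and two methyl groups. S2 is neutral and bears two methyl groups. S2-C6 forms and C6-S3 breaks, so the isopropyl group passes from one sulfur to the other. Both sides of the arrow hold the same two species, and the formal positive charge ends on S2. As drawn, from left to right, this step is a bimolecular transfer of an alkyl group from an onium salt to a sulfide.

How high is the barrier of this step? One saddle point can be quoted as several numbers. Which kind of energy does each number belong to, and from which starting point is it counted?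

Here the level is ωB97M-V/def2-TZVP//B3LYP-D3(BJ)/ma-def2-SVP (with p functions on hydrogen) in a conductor-like polarizable continuum model of acetonitrile, energies are told in electronic energy and a barrier is measured from the separated molecules, save where something else is named; the geometries were optimised in that medium too. The calculation gives a barrier that comes to 25.3 kcal/mol in electronic energy above the separated molecules at ωB97M-V/def2-TZVP//B3LYP-D3(BJ)/ma-def2-SVP (with p functions on hydrogen) in a conductor-like polarizable continuum model of acetonitrile.

What happens as further terms enter the energy? Zero-point energy comes next, and the step carries a barrier that comes to 24.4 kcal/mol in electronic energy with zero-point energy above the separated molecules at ωB97M-V/def2-TZVP//B3LYP-D3(BJ)/ma-def2-SVP (with p functions on hydrogen) in a conductor-like polarizable continuum model of acetonitrile. For enthalpy, the step has a barrier that comes to 25.0 kcal/mol in enthalpy above the separated molecules at ωB97M-V/def2-TZVP//B3LYP-D3(BJ)/ma-def2-SVP (with p functions on hydrogen) in a conductor-like polarizable continuum model of acetonitrile.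

The free energy of activation is the free energy of the saddle point minus the free energy of the species at the starting point of the count. With this quantity, the step shows a barrier that comes to 34.7 kcal/mol in free energy (harmonic, 1 atm) above the separated molecules at ωB97M-V/def2-TZVP//B3LYP-D3(BJ)/ma-def2-SVP (with p functions on hydrogen) in a conductor-like polarizable continuum model of acetonitrile.

What does the treatment of the low modes do to this figure? Under that treatment, the step shows a barrier that comes to 35.8 kcal/mol in free energy (low modes after Grimme, 1 atm) above the separated molecules at ωB97M-V/def2-TZVP//B3LYP-D3(BJ)/ma-def2-SVP (with p functions on hydrogen) in a conductor-like polarizable continuum model of acetonitrile. The standard state is the remaining choice, and here the step has a barrier that comes to 33.9 kcal/mol in free energy (low modes after Grimme, 1 M) above the separated molecules at ωB97M-V/def2-TZVP//B3LYP-D3(BJ)/ma-def2-SVP (with p functions on hydrogen) in a conductor-like polarizable continuum model of acetonitrile.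

From where is the barrier counted? Beside the figures so far, the step has a barrier that comes to 28.6 kcal/mol in electronic energy above the complex of the two partners at ωB97M-V/def2-TZVP//B3LYP-D3(BJ)/ma-def2-SVP (with p functions on hydrogen) in a conductor-like polarizable continuum model of acetonitrile.

How far apart do the two starting points lie? Counted from the complex of the two partners the barrier in electronic energy at B3LYP-D3(BJ)/ma-def2-SVP (with p functions on hydrogen) in a conductor-like polarizable continuum model of acetonitrile is 4.9 kcal/mol higher than counted from the separated molecules. One caution: in a basis of this size each partner borrows the other's basis functions once the two are close, which lowers the complex and the transition state by a few kcal/mol against the separated molecules (basis-set superposition).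

Where does the step lead?

The step has a 0.0 kcal/mol reaction energy in electronic energy between the minima at the two ends of the path at B3LYP-D3(BJ)/ma-def2-SVP (with p functions on hydrogen) in a conductor-like polarizable continuum model of acetonitrile.

The step shows a 0.1 kcal/mol reaction energy in electronic energy between the minima at the two ends of the path at ωB97M-V/def2-TZVP//B3LYP-D3(BJ)/ma-def2-SVP (with p functions on hydrogen) in a conductor-like polarizable continuum model of acetonitrile.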